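Let us put the reaction on the board and look at what sits on the atoms that react: `O=[C:5]=[C:1](Cl)Cl.CC[C:2]#[C:4]COC(C)=O>>CC[C:2]1=[C:4](COC(C)=O)[C:5](=O)[C:1]1(Cl)Cl`. On the left, C1 carries two chlorine atoms and is joined by a double bond to C5. C5 carries the oxygen of a carbonyl group. In the other molecule, a triple bond joins C2 and C4. An ethyl group sits on C2. C4 carries a methylene group, and that methylene is bonded through an oxygen to an acetyl group, so the ester stands one carbon away from the reacting atom.

As drawn, from left to right, this step is a [2+2] cycloaddition of a ketene with an alkyne to a cyclobutenone. Now we read the bonds off the two sides. C1-C2 forms and C5-C4 forms, and the four carbons C1, C2, C4 and C5 make up a ring in the product. C1-C5 drops to a single bond. C4-C2 goes from the triple bond on the left to the double bond of the ring. The chlorine atoms stay on C1, the ethyl group stays on C2, the methylene stays on C4 and the carbonyl oxygen stays on C5.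

The calculation optimises the saddle point and the minima on both sides at B3LYP-D3(BJ)/def2-SVP, and every other level we discuss is a single point on those structures. So we have some questions for the board. How high is the saddle point above the separated molecules? How far does that number differ from level to level? And how much energy lies between the two sides of the step?

Here the level is B3LYP-D3(BJ)/def2-SVP in the gas phase, energies are told in electronic energy and a barrier is measured from the separated molecules, save where something else is named. We take the shifts before the barriers. Our next level keeps the functional and changes the basis set. Going from B3LYP-D3(BJ)/def2-SVP to B3LYP-D3(BJ)/def2-TZVP//B3LYP-D3(BJ)/def2-SVP, in electronic energy in the gas phase, raises the barrier, counted from the separated molecules, by 2.6 kcal/mol. Now we take a level with another functional and another basis set. Going from B3LYP-D3(BJ)/def2-SVP to M06-2X/6-31G(d)//B3LYP-D3(BJ)/def2-SVP, in electronic energy in the gas phase, raises the barrier, counted from the separated molecules, by 2.7 kcal/mol. Our final level has a third functional, on the basis set of the first of these three. Going from B3LYP-D3(BJ)/def2-SVP to PBE0-D3(BJ)/def2-TZVP//B3LYP-D3(BJ)/def2-SVP, in electronic energy in the gas phase, moves the barrier, counted from the separated molecules, by 0.4 kcal/mol: the two values count as about the same.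

What, then, are the barriers themselves? One set of structures, the saddle point and the minima on both sides as optimised at B3LYP-D3(BJ)/def2-SVP, gives a barrier in electronic energy above the separated molecules in the gas phase of 5.3 kcal/mol at B3LYP-D3(BJ)/def2-SVP, 7.9 kcal/mol at B3LYP-D3(BJ)/def2-TZVP, 8.0 kcal/mol at M06-2X/6-31G(d) and 4.9 kcal/mol at PBE0-D3(BJ)/def2-TZVP.

Now we turn to the two ends of the step. For the structures as optimised, we have a reaction energy that comes to -63.0 kcal/mol in electronic energy between the separate, relaxed molecules of the two sides at B3LYP-D3(BJ)/def2-SVP in the gas phase. Next on the board stands a reaction energy that comes to -54.5 kcal/mol in electronic energy between the separate, relaxed molecules of the two sides at B3LYP-D3(BJ)/def2-TZVP//B3LYP-D3(BJ)/def2-SVP in the gas phase. Beneath it we write a reaction energy that comes to -63.4 kcal/mol in electronic energy between the separate, relaxed molecules of the two sides at M06-2X/6-31G(d)//B3LYP-D3(BJ)/def2-SVP in the gas phase. The list closes with a reaction energy that comes to -63.7 kcal/mol in electronic energy between the separate, relaxed molecules of the two sides at PBE0-D3(BJ)/def2-TZVP//B3LYP-D3(BJ)/def2-SVP in the gas phase.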